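The forecaster could see the structures of the two molecules, and it was told which bonds change; it could see no number of the calculation. The reaction as drawn is `CS(=O)(=O)[N:6]=[N+:5]=[N-:8].CS[C:4]#[CH:1]>>CS[c:4]1[n:8][n:5][n:6](S(C)(=O)=O)[cH:1]1`. The step drawn here, read from left to right, is a 1,3-dipolar cycloaddition of an azide to an alkyne. Partner A is `CS(=O)(=O)[N:6]=[N+:5]=[N-:8]`, which bears N5, N6 and N8, and partner B is `[CH:1]#[C:4]SC`, which bears C1 and C4.

What do the structures show? In partner A a sulfonyl group is bonded to N6, at one end of the azide chain, N8 stands at the other end, and N5 lies between them. In partner B the methylthio group is bonded to C4, and C1 is the terminal carbon, which bears a hydrogen. Two bonds form: N6-C1 and N8-C4. The product is a five-membered ring of three nitrogens and two carbons.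

What should these structures lead to? The forecaster reasoned that the sulfonyl group would lower the acceptor orbital of the azide. It reasoned that the methylthio group would raise the donor orbital of the alkyne. Both effects should bring the barrier below that of an unactivated azide and alkyne. The forecaster thought that the donor on C4 would make C1 the carbon keener to bond. N8-C4 should stand a bit longer than N6-C1, with attack at C4 expected to be the harder of the two. Both distances should lie inside van der Waals contact and should still be far from a finished bond. The forecaster concluded that the transition state would be central between reactants and product.

How long are the forming bonds at the saddle point? The optimised structure has N6-C1 measuring 2.13 Å at the transition state. The forecast of 2.18 Å for N6-C1 is 0.05 Å longer than the calculated value and counts as a hit. The other forming bond is N8-C4 measuring 2.25 Å. The forecast of 2.30 Å for N8-C4 is 0.05 Å longer than the calculated value and counts as a hit. Set side by side, N8-C4 at the transition state, 2.25 Å, is longer than N6-C1, 2.13 Å. The finished ring has N6-C1 measuring 1.37 Å at the product end of the path and N8-C4 measuring 1.37 Å.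

The next question concerns the bonding itself, and it needs a measure. By bond order is meant the Wiberg bond order in the IAO basis, by charge the IAO charge, at B3LYP-D3(BJ)/def2-SVP. The saddle point has N6-C1 with a bond order of 0.30 at the transition state and N8-C4 with a bond order of 0.28. Of the bonds already present in the partners, the same structure shows N5-N8 with a bond order of 2.20 and C1-C4 with a bond order of 2.44. Set against the whole path, N6-C1 has made 24% of its change in bond order, and N8-C4 has made 22% of its change in bond order. At the transition state, N6-C1 and N8-C4 are about equally far along. The calculation assigns a synchronicity of 0.94 at the transition state. The path has a single stage. The two forming bonds have made 23% of their change in bond order on average at the transition state. The blind forecast that the transition state would be central does not hold: the saddle point is early.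

Which pairing of frontier orbitals lies closer in energy? The gap from the HOMO of partner B to the LUMO of partner A at B3LYP-D3(BJ)/def2-SVP, 4.1 eV, is smaller than the gap from the HOMO of partner A to the LUMO of partner B at B3LYP-D3(BJ)/def2-SVP, 8.1 eV.

What does it cost to bring each partner into its saddle-point shape, and what does their contact return? Unless something else is named, barriers are counted from the complex of the two partners and given in electronic energy with zero-point energy, in the gas phase, at ωB97M-V/def2-TZVP//B3LYP-D3(BJ)/def2-SVP. For this split of the energy, the 20.9 kcal/mol of electronic energy to distort partner A, the 7.4 kcal/mol of electronic energy to distort partner B and the electronic interaction energy of -15.4 kcal/mol between them add up to the barrier of 12.9 kcal/mol in electronic energy above the separated molecules at B3LYP-D3(BJ)/def2-SVP in the gas phase. Partner by partner, the electronic distortion energy of partner A at B3LYP-D3(BJ)/def2-SVP in the gas phase, 20.9 kcal/mol, is larger than that of partner B, 7.4 kcal/mol.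

How much energy separates the two ends of the step, and how high is the pass between them? The step as a whole has a reaction energy that comes to -56.4 kcal/mol in electronic energy with zero-point energy between the minima at the two ends of the path at ωB97M-V/def2-TZVP//B3LYP-D3(BJ)/def2-SVP in the gas phase. On the way there the two partners have to cross a barrier that comes to 23.0 kcal/mol in electronic energy with zero-point energy above the complex of the two partners at ωB97M-V/def2-TZVP//B3LYP-D3(BJ)/def2-SVP in the gas phase. The blind forecast of 21.5 kcal/mol for the barrier in electronic energy with zero-point energy above the complex of the two partners at ωB97M-V/def2-TZVP//B3LYP-D3(BJ)/def2-SVP in the gas phase lies 1.5 kcal/mol under the calculated value and counts as a hit.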